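Question: for the fragmentation `C[N:6](N)[C:8](=O)[CH2:2][C:7]#N>>O=[C:8]=[CH2:2].C[N:6](N)[C:7]#N`, how high is the barrier, how long are N6-C7 and N6-C8 at the saddle point, and where on the path does that saddle point lie?

The forecaster's first thought was that the step should be a single event in a small cycle. The drawn structures give the frame. In `C[N:6](N)[C:8](=O)[CH2:2][C:7]#N` the nitrogen N6 carries a methyl group and an amino group and is bonded to the carbonyl carbon C8. C8 is bonded to the methylene carbon C2, and C2 carries the cyano carbon C7. To reach `O=[C:8]=[CH2:2]` and `C[N:6](N)[C:7]#N`, N6-C7 forms, C2-C7 breaks and N6-C8 breaks. The reacting atoms N6, C8, C2 and C7 make up a ring of four atoms.

The forecaster reasoned that a ring of this size would give poor orbital alignment, and it reasoned that such a shift should be intrinsically costly. The forecaster thought that the two substituents on N6 would make this nitrogen more nucleophilic than a plain amide nitrogen. It reasoned that the amino group would ease the departure of N6 from C8 and its attack on C7. The forecaster judged that this help should count for little against the amide bond that has to go, and it expected the barrier to stay high on that account. The forecaster assumed that the two fragments would lie above the starting amide in energy, so it expected a transition state that looks like the products. From this the forecaster inferred that the new bond from N6 to C7 should already be under way at the saddle point. It expected the bond from N6 to C8 to be stretched somewhat beyond that new contact. The forecaster concluded that the transition state would be late.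

Now the calculation, geometry before energy. On the course of the reaction, the path runs in one stage. The optimised saddle point has a single imaginary frequency of 487i cm-1. What moves in that mode? For the carbon-carbon bond, of the stretching of the three forming and breaking bonds in the imaginary mode, C2-C7 makes up 79%.

The new bond comes next. The saddle point shows N6-C7 at 1.50 Å at the transition state, and the cyanamide fragment has N6-C7 at 1.33 Å at the product end of the path. The blind forecast of 1.88 Å for N6-C7 at the transition state came out 0.38 Å too long.

The amide bond starts from N6-C8 at 1.37 Å at the reactant end of the path. In the optimised transition structure one finds N6-C8 at 1.67 Å at the transition state. For this distance, the forecast of 1.98 Å for N6-C8 came out 0.31 Å too long.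

The third bond of the ring is the one between the methylene carbon and the cyano carbon. The starting amide has C2-C7 at 1.46 Å at the reactant end of the path, and the transition structure has C2-C7 at 1.96 Å at the transition state.

How high is the climb? As a convention, energies are given in electronic energy at ωB97M-V/def2-TZVP//B3LYP-D3(BJ)/def2-SVP in the gas phase, unless something else is named, and a barrier is counted from the minimum at the reactant end of the path. The computed path leads over a barrier in electronic energy above the minimum at the reactant end of the path at ωB97M-V/def2-TZVP//B3LYP-D3(BJ)/def2-SVP in the gas phase that comes to 82.2 kcal/mol. On the height, the blind forecast of 58.0 kcal/mol for the barrier in electronic energy above the minimum at the reactant end of the path at ωB97M-V/def2-TZVP//B3LYP-D3(BJ)/def2-SVP in the gas phase came out 24.2 kcal/mol too low. Between the two ends, the calculation finds a reaction energy of 40.2 kcal/mol in electronic energy between the minima at the two ends of the path at ωB97M-V/def2-TZVP//B3LYP-D3(BJ)/def2-SVP in the gas phase.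

How far have the bonds come at the top? Throughout, charges are IAO charges and bond orders are Wiberg bond orders in the IAO basis, at B3LYP-D3(BJ)/def2-SVP. The transition structure has N6-C7 with a bond order of 0.84 at the transition state and C2-C8 with a bond order of 1.26. Of the two breaking bonds, the bond order of C2-C7 at the transition state, 0.44, is smaller than that of N6-C8, 0.65. Counted as progress, N6-C7 stands at 69% of its change in bond order at the transition state. In the same count, C2-C7 stands at 59% of its change in bond order, and N6-C8 stands at 47% of its change in bond order. On average the three forming and breaking bonds stand at 58% of their change in bond order. As to the place of the saddle point on the path, the blind forecast that the transition state would be late does not hold: the transition state is central.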